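`C[C@H:9]1[C:1](c2ccccc2)=[CH:3][CH2:7][S:8]1(=O)=O`

Two bonds have to break, C9-S8 and C7-S8, and three carbon-carbon bonds have to change their order, in the reaction `C[C@H:9]1[C:1](c2ccccc2)=[CH:3][CH2:7][S:8]1(=O)=O>>C/[CH:9]=[C:1](\c1ccccc1)[CH:3]=[CH2:7].O=[S:8]=O`. On the left stands one molecule, `C[C@H:9]1[C:1](c2ccccc2)=[CH:3][CH2:7][S:8]1(=O)=O`, and on the right stand two, the diene `[CH2:7]=[CH:3]/[C:1](=[CH:9]/C)c1ccccc1` and sulfur dioxide `O=[S:8]=O`. The step drawn here, read from left to right, is a cheletropic loss of sulfur dioxide from a 3-sulfolene to a diene. The reactant is a five-membered ring of one sulfur atom and four carbon atoms, with one carbon-carbon double bond in it. Going round the ring from the sulfur atom S8, the atoms are C9, C1, C3 and C7, and C7 is bonded back to S8. S8 carries two doubly bonded oxygen atoms and no other substituent, so its sole bonds to carbon are the two that break. The two oxygen atoms stay on S8 and depart with it as sulfur dioxide. The two breaking bonds differ at their carbon ends. C9 bears one hydrogen atom and a methyl group, and it is a stereocentre as drawn. C7 is a methylene carbon with two hydrogen atoms and no other substituent. C1 stands next to C9 and bears a phenyl group. C3 stands next to C7 and bears one hydrogen atom. In the ring, C1 and C3 are joined by the double bond. With C9-S8 and C7-S8 broken, the four carbon atoms form an open chain. C9-C1 rises to a double bond, C3-C7 rises to a double bond, and C1-C3 drops to a single bond. No pair of atoms that is unbonded in the reactant becomes bonded in the products: the chain keeps the carbon connections of the ring. The diene therefore runs from C9, which keeps its methyl group, through C1, which keeps its phenyl group, and C3 to a methylene end at C7. The phenyl group thus stands on an inner carbon of the diene and the methyl group on an outer carbon. The drawing gives the C9-C1 double bond a defined geometry. A bond's progress is the share made of its change in Wiberg bond order from end to end of the path; the energies, electronic, in the gas phase, at B3LYP-D3(BJ)/def2-SVP, count from the minimum at the reactant end of the path. The barrier comes to 19.8 kcal/mol, the reaction energy to +2.4 kcal/mol. At the saddle point C9-S8 measures 2.20 Å (bond order 0.40) and C7-S8 measures 2.39 Å (bond order 0.31). The 408 steps of its class, computed alike, have a median of 54% for how far the two breaking bonds have come at the saddle point, and eight of ten lie between 50% and 58%; here it is 54% on the mean: this step lies inside that span. These steps split at their median reaction energy, +1.1 kcal/mol: the half with the lower reaction energies has its saddle points at a median of 54%, the other half at 55%: within a point of each other: in this class the two halves do not part; this step is of the half with the higher reaction energies. The 87 classes computed alike, cut in three by their median reaction energies: in the most downhill third (-107.9 kcal/mol to -31.5 kcal/mol) the classes' saddle points lie at a median of 27%, in the middle third at 39%, in the third at the uphill end (-9.5 kcal/mol to +39.7 kcal/mol) at 51%; this step's class, at +1.1 kcal/mol, is of the last third; for related steps textbooks know this direction, the more downhill the earlier the saddle point, as the Hammond postulate. On a next step of this step's class allow for 4 points to either side of the class's median: eight of ten or more of its steps lie within that. With the geometries unchanged, a better level, ωB97M-V/def2-TZVP, gives this step a barrier of 32.9 kcal/mol and a reaction energy of +15.4 kcal/mol. At ωB97M-V/def2-TZVP the median reaction energy for this step's class would be about +14 kcal/mol in place of +1.1 kcal/mol.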